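What could the forecaster see, and what was hidden? Visible were the two reactants, `C[N:9](C)[C:5]#N` and `C[CH2:8][OH:7]`, the two products, `C[N:9](C)[CH2:8]C` and `N#[C:5][OH:7]`, and the four bonds that change. C8-N9 forms and O7-C5 forms, while C8-O7 breaks and N9-C5 breaks, and the four reacting atoms make a ring of four atoms at the transition state. Hidden was every number: each length, each bond order, each energy.

How high should the barrier be? The forecaster reasoned that N9 would have to reach the saturated carbon C8 from the side where O7 departs, and it thought this front-side substitution very costly. It judged the hydroxyl group a poor leaving group without acid help. The forecaster argued that the lone pair on N9 is shared with the cyano group, so that N9 should be a weak nucleophile. A high barrier was therefore expected.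

What should the geometry look like? The forecaster pictured C5 as a carbon that could bend and accept O7 in an addition-like motion. It expected a short O7-C5 contact at the transition state. The alkyl transfer was expected to be the costly part, so C8-N9 should remain long. With the oxygen bound to C5 to a large degree, and with products that it thought to lie above the reactants, the forecaster concluded that the transition state would be late.

The RGD1 data set gives the saddle point and the energies: electronic energies at B3LYP-D3/TZVP in the gas phase, each side as the set optimised it, each molecule on its own. Ours, on the set's geometries, are the bond orders (Wiberg, IAO basis) and the IAO charges, at B3LYP-D3(BJ)/def2-SVP. The set assigned the saddle point to this reaction with a trained classifier, and it reports no path followed from it at a DFT level.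

What has to be known about the geometry is the pair of forming contacts. The optimised saddle point has C8-N9 at 2.19 Å at the transition state. On this alkyl transfer distance, the forecast of 2.10 Å for C8-N9 came out 0.09 Å too short, which counts as a hit. The second contact appears with O7-C5 at 2.19 Å. The forecast of 1.50 Å for O7-C5 came out 0.69 Å too short. The two breaking bonds complete the ring, with C8-O7 at 2.28 Å and N9-C5 at 1.38 Å.

Lengths alone do not say how far a bond has changed, and bond orders are needed for that. For the forming pair: C8-N9 has made 34% of its change in bond order, and O7-C5 has made 15% of its change in bond order. For the breaking pair: C8-O7 has made 61% of its change in bond order, and N9-C5 has made 12% of its change in bond order. Across the ring, the four forming and breaking bonds have made 30% of their change in bond order on average. As to where the saddle point stands between the two sides, the blind forecast that the transition state would be late does not hold: the saddle point is early.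

How do the two sides compare in energy? The calculation gives a reaction energy of 9.9 kcal/mol. The way back has a reverse barrier above the separate products that comes to 72.4 kcal/mol. How high, finally, is the forward climb? It comes out as a barrier above the separate reactants that comes to 82.3 kcal/mol. Against that figure, the blind forecast of 85.0 kcal/mol for the barrier came out 2.7 kcal/mol too high.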